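Reading off the drawn step, `C/[N:1]=[N+:3](\C)[N-:6]c1ccccc1.C[C:7]#[CH:4]>>C[N:1]1[N:3](C)[N:6](c2ccccc2)[C:7](C)=[CH:4]1`: N1 carries a methyl group, N3 next to it carries a second methyl group, N6 carries a phenyl ring, C7 carries a methyl group, and C4 carries a hydrogen. The step drawn here, read from left to right, is a 1,3-dipolar cycloaddition of an azimine to an alkyne.

Note to self on the azimine, `C/[N:1]=[N+:3](\C)[N-:6]c1ccccc1`: it is an open chain of three nitrogens, N1, N3 and N6, with N3 in the middle. N1 and N3 are joined by a double bond, N3 and N6 by a single bond. The formal charges sit on N3, plus, and N6, minus; N1 has none. Each nitrogen of the chain has one substituent, so none of the three carries a hydrogen. The alkyne, `[CH:4]#[C:7]C`, is propyne: C4 and C7 are the two carbons of the triple bond, C4 is the terminal end, and C7 is the inner carbon, joined to the methyl group.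

Pairing, as drawn: the two ends of the nitrogen chain meet the two alkyne carbons. N1, the end with the methyl group, bonds to C4, the carbon with the hydrogen. N6, the end with the phenyl ring, bonds to C7, the carbon with the methyl group. So two bonds form, N1-C4 and N6-C7. N1-N3 drops to a single bond, and C4-C7 drops from a triple to a double bond. N3-N6 is drawn single on both sides of the arrow.

The product, `C[C:7]1=[CH:4][N:1](C)[N:3](C)[N:6]1c1ccccc1`, is a neutral five-membered ring of three nitrogens and two carbons, with its one double bond between the carbons. N1 and N3 each still bear their methyl group, N6 its phenyl ring, C7 its methyl group and C4 its hydrogen.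

Geometries from B3LYP-D3(BJ)/def2-SVP; on them electronic energies in the gas phase, barriers from the separated molecules. -0.8 kcal/mol: by so much this step's barrier moves from M06-2X/def2-TZVP, 16.8 kcal/mol, to ωB97M-V/def2-TZVP, 16.0 kcal/mol. The 279 steps of its class computed alike show -0.9 kcal/mol in the median for that change, eight of ten between -1.7 kcal/mol and -0.3 kcal/mol: this step lies inside that span. In eight of ten or more of these steps the class's median, added to the barrier at M06-2X/def2-TZVP, gave the barrier at ωB97M-V/def2-TZVP to within 0.8 kcal/mol: on a next step of the class computed alike allow for that much. For this step too the sum came within the allowance: 15.9 kcal/mol, 0.1 kcal/mol from its barrier at ωB97M-V/def2-TZVP; with nothing added the two barriers lie 0.8 kcal/mol apart; this step is itself among the 279 steps counted.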